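A: The forecaster saw the two structures and the bonds that change, and it saw the level and the medium; it saw no number of the calculation.

B: Then start where it started. What is drawn?

A: The step as drawn is `COC(=O)c1ccc(/[CH:6]=[CH:2]\[CH2:4][O:9][C:1]#[N:8])cc1>>COC(=O)c1ccc([C@@H:6]([CH:2]=[CH2:4])[N:8]=[C:1]=[O:9])cc1`. As drawn, from left to right, this step is a [3,3]-sigmatropic rearrangement of an allylic cyanate or thiocyanate to an isocyanate or isothiocyanate.

B: Walk me through the atoms. What is joined to what at the start?

A: A benzene ring carries a methyl ester group and, opposite it, a side chain. In that chain C6 sits on the ring and is double-bonded to C2. C2 is joined to the methylene carbon C4, and C4 carries O9. O9 is joined to C1, and C1 is triply bonded to N8.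

B: And what has to change to reach the product?

A: N8-C6 forms and O9-C4 breaks. C2-C6 drops to a single bond, N8-C1 drops to a double bond, C4-C2 rises to a double bond, and C1-O9 rises to a double bond. N8 and O9 then stand on either side of C1 in the isocyanate group, and C6 carries the benzene ring and N8. At the transition state the reacting atoms form a ring of six atoms.

B: What did the forecaster make of those structures?

A: The forecaster reasoned that an isocyanate would be a much more stable arrangement than a cyanate, so the step should be strongly exothermic and the transition state should look like the reactant.

B: And the benzene ring on C6?

A: The forecaster expected it to stabilise partial positive charge at C6 as the carbon-oxygen bond loosens. That should favour a transition state with the breaking bond stretched moderately and the forming bond still long.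

B: What about the height of the barrier?

A: The forecaster judged the cyanate oxygen a good leaving partner and the nitrogen a good nucleophile, so the climb should be easy. The forecaster concluded with one figure for the barrier, one length each for N8-C6 and O9-C4, and an early transition state.

B: Take the forming bond now. Where does it stand at the saddle point?

A: For scale, the calculation has N8-C6 measuring 1.44 Å at the product end of the path. Next comes N8-C6 measuring 2.54 Å at the transition state. The forecast of 2.45 Å for N8-C6 came out 0.09 Å too short, which counts as a hit.

B: And the bond that breaks?

A: The path opens with O9-C4 measuring 1.46 Å at the reactant end of the path. The optimised structure has O9-C4 measuring 2.05 Å at the transition state. The forecast of 1.95 Å for O9-C4 came out 0.10 Å too short, which counts as a hit.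

B: What about the bonding itself at that point?

A: By bond order is meant the Wiberg bond order in the IAO basis, by charge the IAO charge, at B3LYP-D3(BJ)/def2-SVP. The calculation shows N8-C6 with a bond order of 0.14 at the transition state and O9-C4 with a bond order of 0.33. Put against the two ends of the path, N8-C6 stands at 15% of its change in bond order, and O9-C4 stands at 62% of its change in bond order.

B: And as a pair?

A: On average the two forming and breaking bonds stand at 38% of their change in bond order. The blind forecast that the transition state would be early holds: the transition state is early.

B: What sequence does the path show?

A: Along the path the bonds change in one stage, and along the path O9-C4 changes before N8-C6.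

B: Which values do the remaining bonds of the ring take?

A: The carbon arm shows C2-C6 with a bond order of 1.51 at the transition state and C4-C2 with a bond order of 1.42. On the other arm stand N8-C1 with a bond order of 2.40 and C1-O9 with a bond order of 1.51.

B: Now the energies. From where is the climb counted?

A: Barriers are counted from the minimum at the reactant end of the path; unless something else is named they are given in electronic energy, in the gas phase, at ωB97M-V/def2-TZVP//B3LYP-D3(BJ)/def2-SVP.

B: What does the whole step come to?

A: The calculation assigns it a -25.8 kcal/mol reaction energy in electronic energy between the minima at the two ends of the path at ωB97M-V/def2-TZVP//B3LYP-D3(BJ)/def2-SVP in the gas phase.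

B: Does a continuum medium move the barrier?

A: Going from the gas phase to the SMD (solvation model based on density) continuum model of acetonitrile at B3LYP-D3(BJ)/def2-SVP, in electronic energy, lowers the barrier, counted from the reactant at its lowest located minimum, by 1.5 kcal/mol. For the other medium, going from the gas phase to the SMD (solvation model based on density) continuum model of toluene at B3LYP-D3(BJ)/def2-SVP, in electronic energy, moves the barrier, counted from the reactant at its lowest located minimum, by 0.9 kcal/mol, which counts as about the same.

B: And the barrier itself, across the levels?

A: On the geometries optimised at B3LYP-D3(BJ)/def2-SVP, the saddle point's and those of the minima on both sides, the barrier in electronic energy above the minimum at the reactant end of the path in the gas phase comes to 13.8 kcal/mol at B3LYP-D3(BJ)/def2-SVP, 11.9 kcal/mol at B3LYP-D3(BJ)/def2-TZVP, 17.6 kcal/mol at PBE0-D3(BJ)/def2-SVP, 20.8 kcal/mol at ωB97X-D/def2-SVP and 18.8 kcal/mol at ωB97M-V/def2-TZVP. The blind forecast of 20.0 kcal/mol for the barrier in electronic energy above the minimum at the reactant end of the path at ωB97M-V/def2-TZVP//B3LYP-D3(BJ)/def2-SVP in the gas phase came out 1.2 kcal/mol too high, which counts as a hit.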